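Both reacting atoms of `C1=C[C@H]2[NH:1][C@H:9]2C1>>C1=C[C@H]2[NH2+:1][C-:9]2C1` sit in one three-membered ring, where N1 bears one hydrogen of its own and C9 bears H9. The bonds that change in this step: a hydrogen-nitrogen bond forms and a carbon-hydrogen bond breaks; the members of its class, steps that start from one molecule, drawn from two public data sets and recomputed here, share this pattern. Membership goes by the changing bonds and by which of them share an atom, not by what else the molecule bears; the largest member has 9 non-hydrogen atoms. The reactant is a fused bicycle: a five-membered carbon ring with one carbon-carbon double bond shares an edge with the three-membered ring, whose atoms are N1, C9 and a second ring-fusion carbon. Besides N1 and H9, C9 is bonded to that second ring-fusion carbon and to a methylene group, which links it to one end of the double bond. The second ring-fusion carbon carries one hydrogen and is bonded to the other end of the double bond. N1 has two ring carbons and its hydrogen as neighbours, and the reactant carries no formal charge. The C9-H9 bond breaks and the N1-H9 bond forms, and the two atoms that exchange H9 are directly bonded to each other. In the product N1 bears two hydrogens and a formal positive charge; C9, with no hydrogen left, bears a formal negative charge. In this class one molecule passes through the saddle point; level, geometries and harmonic frequencies: B3LYP-D3(BJ)/def2-SVP, gas phase; both barriers count from the minimum at the reactant end of the path. Vibrations keep half a quantum each even at absolute zero: the zero-point energy; its change on the way to the saddle point goes into the barrier. This step's barrier is 66.4 kcal/mol in electronic energy and 62.5 kcal/mol with zero-point energy: a correction of -3.9 kcal/mol. Among 197 steps of this class the correction runs from -4.3 kcal/mol to -3.2 kcal/mol in four cases of five, with -3.7 kcal/mol as its median; the step told here lies inside that range. A margin of 0.6 kcal/mol around the electronic barrier less 3.7 kcal/mol took in at least four in five of these steps: keep it for a further step. Tried on this step: 66.4 kcal/mol with 3.7 kcal/mol taken off comes to 62.7 kcal/mol; the calculation gives 62.5 kcal/mol: 0.2 kcal/mol off, inside the margin.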